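Two bonds concern you here, one to make and one to break: `CC/[N:4]=[C:8](\C)[O:1][C:7](=O)c1ccccc1>>CC[N:4]([C:8](C)=[O:1])[C:7](=O)c1ccccc1`. N4-C7 forms and O1-C7 breaks. What does that mean for C7? This is the carbonyl carbon of the benzoyl group, it starts out joined to O1 and it ends up joined to N4. In the same step, C8-O1 rises to a double bond and C8-N4 drops to a single bond. N4 keeps its ethyl group and C8 keeps its methyl group. As drawn, from left to right, this step is a Mumm rearrangement.

Now, where does the calculation stand? The saddle point and the minima on both sides were optimised at B3LYP-D3(BJ)/def2-SVP in the gas phase, and every other level you meet here is a single point on those geometries. That leaves two questions open for you. How high is the barrier at each level? And how far does each value lie from the one at the geometry's own level?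

You need one convention before any number: energies are given in electronic energy at B3LYP-D3(BJ)/def2-SVP in the gas phase and a barrier is counted from the reactant at its lowest located minimum, unless something else is named. The optimised saddle point has a barrier that comes to 20.7 kcal/mol above the reactant at its lowest located minimum, in electronic energy at B3LYP-D3(BJ)/def2-SVP in the gas phase.

Now leave the geometries alone and change the level of the energy. What do you get? The first single point brings a barrier that comes to 23.0 kcal/mol above the reactant at its lowest located minimum, in electronic energy at B3LYP/6-31G(d)//B3LYP-D3(BJ)/def2-SVP in the gas phase. Next in line you find a barrier that comes to 21.5 kcal/mol above the reactant at its lowest located minimum, in electronic energy at ωB97X-D/def2-SVP//B3LYP-D3(BJ)/def2-SVP in the gas phase. The third single point returns a barrier that comes to 21.0 kcal/mol above the reactant at its lowest located minimum, in electronic energy at ωB97X-D/6-311+G(d,p)//B3LYP-D3(BJ)/def2-SVP in the gas phase.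

Turn now to the product end of the path, and take the levels in the same order. What separates the two minima? You start from a reaction energy of -15.9 kcal/mol between the reactant and the product, each at its lowest located minimum, in electronic energy at B3LYP-D3(BJ)/def2-SVP in the gas phase. The first single point brings a reaction energy of -10.3 kcal/mol between the reactant and the product, each at its lowest located minimum, in electronic energy at B3LYP/6-31G(d)//B3LYP-D3(BJ)/def2-SVP in the gas phase. Next in line stands a reaction energy of -16.9 kcal/mol between the reactant and the product, each at its lowest located minimum, in electronic energy at ωB97X-D/def2-SVP//B3LYP-D3(BJ)/def2-SVP in the gas phase. The third single point returns a reaction energy of -16.5 kcal/mol between the reactant and the product, each at its lowest located minimum, in electronic energy at ωB97X-D/6-311+G(d,p)//B3LYP-D3(BJ)/def2-SVP in the gas phase.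

Back to the barrier, then, and to your second question, level by level. Set against B3LYP-D3(BJ)/def2-SVP, B3LYP/6-31G(d)//B3LYP-D3(BJ)/def2-SVP raises the barrier, counted from the reactant at its lowest located minimum, by 2.3 kcal/mol; both barriers are in electronic energy in the gas phase. Next, set against B3LYP-D3(BJ)/def2-SVP, ωB97X-D/def2-SVP//B3LYP-D3(BJ)/def2-SVP moves the barrier, counted from the reactant at its lowest located minimum, by 0.8 kcal/mol: the two values count as about the same; both barriers are in electronic energy in the gas phase. And for the third single point, set against B3LYP-D3(BJ)/def2-SVP, ωB97X-D/6-311+G(d,p)//B3LYP-D3(BJ)/def2-SVP moves the barrier, counted from the reactant at its lowest located minimum, by 0.3 kcal/mol: the two values count as about the same; both barriers are in electronic energy in the gas phase.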